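`FC(F)[CH2:6][OH:7].C/[N:1]=[CH:3]/CC1CCC1`

The bonds to make are H6-C3 and H7-N1, and the bonds to break are H6-C6 and O7-H7, with their heavy atoms all labelled in `FC(F)[CH2:6][OH:7].C/[N:1]=[CH:3]/CC1CCC1>>FC(F)[CH:6]=[O:7].C[NH:1][CH2:3]CC1CCC1`. As drawn, from left to right, this step is an uncatalysed transfer of two hydrogens from an alcohol to an imine.

On the left stands the alcohol `[OH:7][CH2:6]C(F)F`, with two carbons in its chain. C6 carries O7, H6 and one other hydrogen, and its carbon neighbour bears both fluorines. O7 carries H7. Beside it stands the imine `C/[N:1]=[CH:3]/CC1CCC1`. N1 carries a methyl group and is double-bonded to C3. C3 carries one hydrogen and a methylene group, and that methylene group is attached to a cyclobutane. The cyclobutane ring has four carbons. On the right stand the aldehyde `[O:7]=[CH:6]C(F)F` and the amine `C[NH:1][CH2:3]CC1CCC1`. H6 passes from C6 to C3, and H7 passes from O7 to N1. C6-O7 rises to a double bond. C6, the aldehyde carbon of the product, bears one hydrogen. C3-N1 drops to a single bond. In the amine, C3 is a methylene carbon and N1 is a nitrogen with one hydrogen on it.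

Electronic energies in the gas phase are used throughout; reaction energies are differences between the separate, relaxed molecules of the two sides; the geometries come from B3LYP-D3(BJ)/def2-SVP and stay the same at both levels. This step's reaction energy is 3.2 kcal/mol at B3LYP-D3(BJ)/def2-SVP and 4.6 kcal/mol at ωB97M-V/def2-TZVP; the shift is +1.4 kcal/mol. Within the class, over 188 counted steps, the shift has a median of +1.7 kcal/mol, eight of ten from +0.2 kcal/mol to +2.8 kcal/mol; this step, not one of those counted, lies inside that span. As to a further step of the class, add 1.7 kcal/mol to the value at B3LYP-D3(BJ)/def2-SVP, and the result estimates that step's reaction energy at ωB97M-V/def2-TZVP, allowing 1.5 kcal/mol, that span's farthest reach from its median; that margin is on the change of level alone; 1.5 kcal/mol of margin on a median of 1.7 kcal/mol is more than half: what carries to a further step is the direction of the shift more than its size. Applied to this step, the rule turns 3.2 kcal/mol into 4.9 kcal/mol (plus 1.7 kcal/mol), where ωB97M-V/def2-TZVP gives 4.6 kcal/mol; the two values lie 0.3 kcal/mol apart, inside the margin; taken over unchanged, the value at B3LYP-D3(BJ)/def2-SVP would lie 1.4 kcal/mol from the one at ωB97M-V/def2-TZVP.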